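Three bonds have to be made or broken in `CC(C)(C)C[CH2:7][C:9](=O)[CH:1]=[N+:2]=[N-:5]>>CC(C)(C)C[CH2:7][CH:1]=[C:9]=O.[N:2]#[N:5]`: C7-C1 forms, while C7-C9 and C1-N2 break. As drawn, from left to right, this step is a Wolff rearrangement. The reactant, `CC(C)(C)C[CH2:7][C:9](=O)[CH:1]=[N+:2]=[N-:5]`, is an open chain with no ring. One end is a tert-butyl group, joined through an unlabelled methylene carbon to C7, a second methylene carbon. C7 is bonded to the carbonyl carbon C9, which holds its oxygen by a double bond. On its other side C9 is bonded to C1, which bears one hydrogen and is the carbon of a diazo group. In this group C1 is double-bonded to N2, and N2 is double-bonded to N5; N2 carries a positive formal charge and N5 a negative one. The reacting atoms therefore stand in an unbranched row from C7 through C9 and C1 to N2 and N5, with the carbonyl oxygen on C9 and the hydrogen on C1 as their side atoms. The two hydrogens on C7 and the chain behind it take no part in any listed bond change. C7 exchanges its bonding partner, leaving C9 for C1, and C1 gives up N2. One molecule of reactant gives two molecules of product. N2 and N5 leave as `N#N`, joined by a triple bond. The other product is the ketene `CC(C)(C)C[CH2:7][CH:1]=[C:9]=O`, where C9-C1 rises to a double bond: C1 now bears C7, its hydrogen and C9, and C9 bears just C1 and the oxygen, each by a double bond. Counted from the reactant at its lowest located minimum; in this class one molecule passes through the saddle point; all at B3LYP-D3(BJ)/def2-SVP in the gas phase, the geometries and harmonic frequencies too. Vibrations keep half a quantum each even at absolute zero: the zero-point energy; its change on the way to the saddle point goes into the barrier. In electronic energy 43.7 kcal/mol, with zero-point energy 40.2 kcal/mol: this reaction's correction comes to -3.5 kcal/mol. Over 104 counted reactions of the class: a median of -3.6 kcal/mol, -3.9 kcal/mol to -3.3 kcal/mol for four in five. For a further reaction of the class: its electronic barrier less 3.6 kcal/mol, margin 0.3 kcal/mol: enough in at least four of five counted reactions. Here: 43.7 kcal/mol less 3.6 kcal/mol leaves 40.1 kcal/mol, against 40.2 kcal/mol computed: 0.1 kcal/mol apart, inside the margin. B3LYP-D3(BJ)/def2-SVP puts this step's electronic barrier too high: on the same geometries ωB97M-V/def2-TZVP gives 33.5 kcal/mol.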